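Each reacting carbon in this step bears one hydrogen and sits between two nitrogens, and each reacting nitrogen has an amino group on it or is itself an amino nitrogen. The step as drawn is `N/[N:4]=[CH:9]\N.[H]/N=[CH:1]\[NH2:6]>>[H]/N=[CH:1]\[N:4](N)[CH:9](N)[NH2:6]`. By its class are meant the steps of two public data sets, computed anew, that share its pattern of bonds formed, broken and changed in order between the same elements.

The left-hand molecule is an amidrazone. Its C9 carries one hydrogen, an amino group and a double bond to N4, and N4 carries its own amino group, so the chain runs amino, C9, N4, amino. The right-hand molecule is formamidine. Its C1 carries one hydrogen, a double bond to an unlabelled imine nitrogen with a hydrogen of its own, and the amino nitrogen N6. That imine nitrogen is a bystander, with its double bond to C1 drawn on both sides of the arrow. Neither molecule bears a formal charge.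

Now the bonds. A new bond C9-N6 forms, and a new bond N4-C1 forms. N6-C1 breaks, and C9-N4 drops to a single bond. The amino nitrogen of formamidine thus leaves its carbon and ends up on the amidrazone carbon, while the formamidine carbon ends up on the amidrazone nitrogen. No hydrogen changes its atom. At the saddle point the reacting atoms C9, N6, C1 and N4 form a ring of four atoms.

In the product, C9 bears two amino groups beside its hydrogen and N4. N4 is now bonded to C9, C1 and its amino nitrogen, all by single bonds. C1 keeps its hydrogen and its imine nitrogen, with N4 in the place of N6.

Counted from the separated molecules: electronic energies, gas phase, geometries from B3LYP-D3(BJ)/def2-SVP throughout. -5.5 kcal/mol: by so much this step's barrier moves from B3LYP/def2-SVP, 54.5 kcal/mol, to B3LYP-D3(BJ)/def2-SVP, 49.0 kcal/mol. Eight of ten of the 106 steps of its class computed alike show a move between -8.1 kcal/mol and -5.1 kcal/mol, with a median of -6.7 kcal/mol: this step lies inside that span. For a next step of this class computed alike: add the class's median to the barrier at B3LYP/def2-SVP and allow for 1.6 kcal/mol: in eight of ten or more of these steps the sum lay that near the barrier at B3LYP-D3(BJ)/def2-SVP. For this step too the sum came within the allowance: 47.8 kcal/mol, 1.2 kcal/mol from its barrier at B3LYP-D3(BJ)/def2-SVP; taken as it is, the barrier at B3LYP/def2-SVP misses that at B3LYP-D3(BJ)/def2-SVP by 5.5 kcal/mol; this step is itself among the 106 steps counted.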